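`O=[CH:5][O:9][CH2:2][CH2:8][CH3:3]`

What happens to the barrier of this fragmentation when the hydrogen on C5 is swapped for an amino group?

The two starting materials are `[CH3:3][CH2:8][CH2:2][O:9][CH:5]=O` and `[CH3:3][CH2:8][CH2:2][O:9][C:5](N)=O`. Each is a propyl chain hung on O9, and O9 is tied to the carbonyl carbon C5. The full event for the hydrogen member reads `O=[CH:5][O:9][CH2:2][CH2:8][CH3:3]>>[CH2:3]=[CH2:8].[O:9]=[CH2:2].O=[CH2:5]`. Four bonds are at stake. C5-H3 forms, C3-H3 breaks, C8-C2 breaks and O9-C5 breaks. The six reacting atoms close a ring at the transition state, and three small molecules leave it. The varied group sits directly on C5, an atom that takes up H3 and gives up O9. How high is each climb? Which of the four distances respond to the swap?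

On the energies, barriers are counted from the minimum at the reactant end of the path; unless something else is named they are given in electronic energy, in the gas phase, at ωB97M-V/def2-TZVP//B3LYP-D3(BJ)/def2-SVP. The calculation gives this result: from the hydrogen member to the amino member the barrier in electronic energy above the minimum at the reactant end of the path at ωB97M-V/def2-TZVP//B3LYP-D3(BJ)/def2-SVP in the gas phase goes up by 5.1 kcal/mol, from 98.0 kcal/mol to 103.1 kcal/mol.

Now the transition states, beginning at the substituted carbon. For the bond to the leaving oxygen the calculation finds that O9-C5 at the transition state of the hydrogen member, 1.74 Å, is shorter than that bond at the transition state of the amino member, 1.96 Å. For the new bond on the same carbon, C5-H3 at the transition state of the hydrogen member, 1.23 Å, is shorter than that bond at the transition state of the amino member, 1.27 Å. At the other end of the hydrogen transfer, C3-H3 at the transition state of the hydrogen member, 1.61 Å, is longer than that bond at the transition state of the amino member, 1.43 Å. In the chain itself, C8-C2 at the transition state of the hydrogen member, 2.19 Å, is longer than that bond at the transition state of the amino member, 2.05 Å.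

Distances are one view; how much each bond has changed is another, and by bond order is meant the Wiberg bond order in the IAO basis, at B3LYP-D3(BJ)/def2-SVP. For the hydrogen transfer in the parent, C3-H3 and C5-H3 are about equally far along at the transition state of the hydrogen member, and at the transition state of the hydrogen member, C8-C2 and O9-C5 are about equally far along. With the amino group in place, C3-H3 and C5-H3 are about equally far along at the transition state of the amino member, while at the transition state of the amino member, O9-C5 is further along than C8-C2. Across the pair, the two members are about the same in the mean share of their change in bond order that the four forming and breaking bonds have made and the synchronicity, all at the transition state. As for the place of the saddle point on the path, the transition state is late in both members.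

Where does each step end? The calculation finds that the reaction energy in electronic energy between the minima at the two ends of the path at ωB97M-V/def2-TZVP//B3LYP-D3(BJ)/def2-SVP in the gas phase for the hydrogen member, 60.8 kcal/mol, is higher than that for the amino member, 53.7 kcal/mol.

And the C3-H3 distance at the transition state, set beside the barrier?

In this pair the lower barrier in electronic energy above the minimum at the reactant end of the path at ωB97M-V/def2-TZVP//B3LYP-D3(BJ)/def2-SVP in the gas phase goes with the longer C3-H3 distance at the transition state.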